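How far along its path does the saddle point of this step lie, and does the step go with its class?

Let us begin at the reactant end of the path, before any bond has started to change, with the reaction as drawn: `O=[c:3]1[o:2][c:8](-c2ccccc2)[n:6][n:9]1-c1ccc(Br)cc1>>O=[C:3]=[O:2].Brc1ccc([N-:9][N+:6]#[C:8]c2ccccc2)cc1`.

The step drawn here, read from left to right, is a loss of carbon dioxide from a 1,3,4-oxadiazol-2(3H)-one to a nitrile imine.

Take the starting molecule atom by atom, with its labels in view: `O=[c:3]1[o:2][c:8](-c2ccccc2)[n:6][n:9]1-c1ccc(Br)cc1`. It holds a five-membered ring made of C3, O2, C8, N6 and N9. C3 is a carbonyl carbon: it bears an oxygen outside the ring by a double bond, and inside the ring it is bonded to O2 and to N9. O2 is the ring oxygen, and it links C3 to C8. C8 bears a phenyl group and is joined to N6 by a double bond. N6 bears no group at all, and a single bond links it to N9. N9 bears a phenyl ring with a bromine at its para position. Those are all the groups at the reacting atoms: a carbonyl oxygen on C3, a phenyl group on C8, a bromophenyl group on N9, and nothing further on O2 or N6.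

Now read off what has to change. Two bonds break, C8-O2 and N9-C3, and both are bonds of the ring. No new bond forms between atoms that were apart. With both of these gone, the ring is open and the atoms fall into two molecules.

One of them holds C3, O2 and the carbonyl oxygen: `O=[C:3]=[O:2]`. This is carbon dioxide, a linear chain of three atoms with C3 at its centre. C3-O2 rises to a double bond.

The other holds the chain of N9, N6 and C8: `Brc1ccc([N-:9][N+:6]#[C:8]c2ccccc2)cc1`. C8-N6, a double bond in the ring, is drawn here as a triple bond. N6 now carries a formal positive charge and N9 a formal negative charge. The phenyl group is still on C8, the bromophenyl group is still on N9, and the nitrogen-nitrogen bond is still there.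

The calculation followed the path from the saddle point down to both of these ends.

A bond's progress is the share made of its change in Wiberg bond order from end to end of the path; the energies, electronic, in the gas phase, at B3LYP-D3(BJ)/def2-SVP, count from the minimum at the reactant end of the path.

53.3 kcal/mol is the barrier, +36.3 kcal/mol the reaction energy.

The saddle point in numbers: C8-O2 2.30 Å (bond order 0.15) and N9-C3 1.77 Å (bond order 0.52).

On the mean the two breaking bonds have come 70% of their way at the saddle point; the 44 steps of its class computed alike show a median of 70%, eight of ten between 68% and 70%: this step lies at the upper edge of that span, within a point of its end.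

Of these steps the half with a reaction energy of +37.1 kcal/mol or under has its saddle points at a median of 70%, the other half at 70%: within a point of each other: in this class the two halves do not part; this step is of the less uphill half.

Three classes, computed alike and ordered by their median reaction energies, each with that median and, behind it, the median of how far the bonds have come at its saddle points: a loss of carbon dioxide from a dioxazolone to an isocyanate (the Lossen type), 206 steps: -46.1 kcal/mol, 45%; a [4+2] cycloaddition of an alpha-oxoketene with a carbonyl compound to a 1,3-dioxin-4-one, 91 steps: -23.1 kcal/mol, 24%; this step's class, 44 steps: +37.1 kcal/mol, 70%.

Of every 100 steps of this step's class 98 have the bond in C8-O2's place further along at the saddle point, 0 the one in N9-C3's place, and in 2 the two are level or no call can be made; in this step C8-O2 is the further along.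

A next step of this step's class has 2 points to allow for around the class's median: eight of ten or more of its steps keep within that.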